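`C(N[C:3]([C@@H:4]1[CH2:1][C@H:7]([CH2:6]CC2CCCCC2)[CH2:8][CH2:9][NH:5]1)=O)(CO)CO`

The ring C4-C1-C7-C8-C9-N5 is the part that moves in this molecule: `C(N[C:3]([C@@H:4]1[CH2:1][C@H:7]([CH2:6]CC2CCCCC2)[CH2:8][CH2:9][NH:5]1)=O)(CO)CO`. The step is a piperidine ring moving out of its chair. No bond forms or breaks along the path, and start and end are drawn alike; what changes are the torsions about the ring bonds. Each of the ring atoms C4, C7 and N5 carries something the motion has to bring along. C4 bears the amide carbon C3, whose nitrogen leads to a carbon with two hydroxymethyl arms. C7 bears C6, the first atom of an ethylene tether that ends in a cyclohexyl ring. N5 bears the hydrogen H5. The methylene C1 lies between the branch points C4 and C7, while the methylenes C8 and C9 link C7 back to the nitrogen. The origin of both energies and geometries is OrbMol v2, a neural network potential. The drawing fixes the connectivity and the configuration at C4 and C7, yet it leaves the ring's shape open. How do the amide and the tether stand on the ring at the start? What form does the ring take on leaving it? Does the amide stay still while the ring moves? How does the nitrogen respond, and how deep does the pucker go? C3 on C4 is equatorial, C6 on C7 is equatorial and H5 on N5 is axial in the starting chair. From the chair the ring passes to a twist-boat. A turn about C3-C4 comes with the motion. In the chair the total of the bond angles around N5 is about 335°, at the top of the barrier 340°, in the twist-boat about 330°. The ring's puckering amplitude reads 0.60 Å at the top of the barrier, against 0.54 Å in the chair and 0.76 Å in the twist-boat. The potential aims to copy ωB97M-V with def2-TZVPD. The energies along the path complete this description of the motion. Gas-phase electronic energy is meant, measured from the first minimum. The path crosses a saddle point 9.5 kcal/mol above the start. The path was followed from one starting conformer. The end lies 5.7 kcal/mol above the start. The twist-boat sits behind a barrier of 3.8 kcal/mol for the way back. The step ends before the other chair, which was left out.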